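Groups on and next to the reacting atoms, straight off the drawing: `C[C:7]1=[C:4](c2ccc(Br)cc2)[CH2:1][N:9]=[N:6][CH2:5]1>>C[C:7]([C:4](c1ccc(Br)cc1)=[CH2:1])=[CH2:5].[N:9]#[N:6]`. As drawn, from left to right, this step is a retro-Diels-Alder loss of dinitrogen from a 3,6-dihydropyridazine to a diene.

Left side, one molecule: a six-membered ring with two neighbouring nitrogens. C1 and C5 are methylene carbons, each carrying two hydrogens and nothing else beyond its two ring bonds. C1 is bonded to N9, and C5 is bonded to N6. N9 and N6 have no substituents and share a double bond. C4 sits next to C1 and bears a para-bromophenyl group. C7 sits next to C5 and bears a methyl group. C4 and C7 share the ring's carbon-carbon double bond.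

Right side, two molecules. One is dinitrogen, N9 and N6 joined by a triple bond. The other is an open-chain diene with the carbon sequence C1, C4, C7, C5, and C1 and C5 are its methylene ends.

Between the two sides, C1-N9 breaks and C5-N6 breaks. Both are single bonds as drawn. C1-C4 rises to a double bond. C7-C5 rises to a double bond. C4-C7 drops to a single bond.

Only the level of the energy changes: the geometries are those of B3LYP-D3(BJ)/def2-SVP; reaction energies are differences between the separate, relaxed molecules of the two sides; all energies are electronic energies in the gas phase. This step's reaction energy is -29.0 kcal/mol at B3LYP-D3(BJ)/def2-SVP and -34.8 kcal/mol at ωB97M-V/def2-TZVP, a shift of -5.8 kcal/mol. In this class, with 345 steps counted, shifts run from -6.5 kcal/mol to -3.4 kcal/mol in eight cases of ten, with a median of -5.0 kcal/mol; among those counted, this step lies inside that span. Given a further step of the class, take 5.0 kcal/mol off its reaction energy at B3LYP-D3(BJ)/def2-SVP to estimate the one at ωB97M-V/def2-TZVP, with a margin of 1.6 kcal/mol (how far the span above reaches from its median); it is the shift's spread that the margin measures: how near either level comes to the true value is another matter. On this step: -29.0 kcal/mol less 5.0 kcal/mol gives -34.0 kcal/mol, where ωB97M-V/def2-TZVP gives -34.8 kcal/mol, 0.8 kcal/mol away, inside the margin.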